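Start with the bonds, as drawn in `C[C@:1]1(c2ccccc2)[CH2:9][CH:3]=[N:8]1>>C/[C:1](c1ccccc1)=[N:8]/[CH:3]=[CH2:9]`. C9-C1 breaks. C9-C3 rises to a double bond, N8-C1 rises to a double bond, and C3-N8 drops to a single bond. The methyl group and the phenyl group stay on C1 from one side of the arrow to the other. The four-membered ring of the reactant is gone in the product, which is an open chain. As drawn, from left to right, this step is a four-electron ring opening of a 1-azetine.

When someone hands me a barrier for a step like this, I want to know what sort of number I am holding. How high is the saddle point between ring and chain? Does that height move with the kind of energy quoted? From which point does the count start? And where does the step end up, relative to the ring?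

First the ground rules: barriers are counted from the reactant at its lowest located minimum; unless something else is named they are given in electronic energy, in the gas phase, at ωB97M-V/def2-TZVP//B3LYP-D3(BJ)/def2-SVP. On that footing the step has a barrier in electronic energy above the reactant at its lowest located minimum at ωB97M-V/def2-TZVP//B3LYP-D3(BJ)/def2-SVP in the gas phase that comes to 37.4 kcal/mol.

That is the bare number, and the corrections go on one at a time. Zero-point energy is the first of them, and with it the calculation has a barrier in electronic energy with zero-point energy above the reactant at its lowest located minimum at ωB97M-V/def2-TZVP//B3LYP-D3(BJ)/def2-SVP in the gas phase that comes to 35.4 kcal/mol. Enthalpy comes next, with a barrier in enthalpy above the reactant at its lowest located minimum at ωB97M-V/def2-TZVP//B3LYP-D3(BJ)/def2-SVP in the gas phase that comes to 35.6 kcal/mol.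

The next quantity is the one a chemist ties to rate at a given temperature: the full thermal price of getting a molecule to the top of the pass. For this step the calculation reports a barrier in free energy (harmonic, 1 atm) above the reactant at its lowest located minimum at ωB97M-V/def2-TZVP//B3LYP-D3(BJ)/def2-SVP in the gas phase that comes to 35.0 kcal/mol. Taken as a shift on its own, going from electronic energy to free energy (harmonic, 1 atm) at B3LYP-D3(BJ)/def2-SVP in the gas phase lowers the barrier, counted from the reactant at its lowest located minimum, by 2.4 kcal/mol. The low modes are another choice, and that choice yields a barrier in free energy (low modes after Grimme, 1 atm) above the reactant at its lowest located minimum at ωB97M-V/def2-TZVP//B3LYP-D3(BJ)/def2-SVP in the gas phase that comes to 35.1 kcal/mol. The standard state is the last setting here, and it brings a barrier in free energy (harmonic, 1 M) above the reactant at its lowest located minimum at ωB97M-V/def2-TZVP//B3LYP-D3(BJ)/def2-SVP in the gas phase that comes to 35.0 kcal/mol and a barrier in free energy (low modes after Grimme, 1 M) above the reactant at its lowest located minimum at ωB97M-V/def2-TZVP//B3LYP-D3(BJ)/def2-SVP in the gas phase that comes to 35.1 kcal/mol.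

That leaves the starting point, and here one molecule goes in. The path has a minimum of its own at the reactant end, and from that zero the step shows a barrier in electronic energy above the minimum at the reactant end of the path at ωB97M-V/def2-TZVP//B3LYP-D3(BJ)/def2-SVP in the gas phase that comes to 37.4 kcal/mol.

What does the step deliver at the end? The path ends with a reaction energy of -8.0 kcal/mol in electronic energy between the minima at the two ends of the path at B3LYP-D3(BJ)/def2-SVP in the gas phase. The step has a reaction energy of -3.0 kcal/mol in electronic energy between the minima at the two ends of the path at ωB97M-V/def2-TZVP//B3LYP-D3(BJ)/def2-SVP in the gas phase.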